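Two bonds to sort out in `F[CH:6](F)[N+:1]#[C-:5]>>F[CH:6](F)[C:5]#[N:1]`: C6-C5 and C6-N1. The step drawn here, read from left to right, is a rearrangement of an isocyanide to a nitrile.

Left side: difluoromethyl isocyanide, `[C-:5]#[N+:1][CH:6](F)F`. C6 is a carbon bearing two fluorines and one hydrogen, and its fourth bond goes to N1. N1 carries a formal plus charge and is triply bonded to C5, the terminal carbon, which carries a formal minus charge and has no other neighbour. Right side: difluoroacetonitrile, `[N:1]#[C:5][CH:6](F)F`. Here C6 is bonded to C5, and C5 is triply bonded to N1, the end of the chain, with no formal charge on either atom. C6-C5 is the new bond, C6-N1 is lost, and C6 passes from N1 to C5.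

Both levels are run on one set of geometries, from B3LYP-D3(BJ)/def2-SVP; by reaction energy is meant the difference between the reactant and the product, each at its lowest located minimum; electronic energies in the gas phase are used throughout. For this step the calculation gives a reaction energy of -12.5 kcal/mol at B3LYP-D3(BJ)/def2-SVP and of -12.1 kcal/mol at ωB97M-V/def2-TZVP, a shift of +0.4 kcal/mol. For this class (192 counted steps), the shift has a median of -0.5 kcal/mol, eight of ten from -0.6 kcal/mol to -0.3 kcal/mol; this step is among those counted and lies over that span. For a further step of this class, its reaction energy at B3LYP-D3(BJ)/def2-SVP less 0.5 kcal/mol stands for the one at ωB97M-V/def2-TZVP; 0.2 kcal/mol is the margin (how far that span reaches from its median); the margin tells how well the one level can stand in for the other in this class, not how accurate either is. For this step the rule yields -12.5 kcal/mol less 0.5 kcal/mol, that is -13.0 kcal/mol, against -12.1 kcal/mol at ωB97M-V/def2-TZVP, a gap of 0.9 kcal/mol, outside the margin.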